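Bonds first, in `COc1ccc([C:9](=[O:5])[SiH:4](C)C)cc1>>COc1ccc([C:9][O:5][SiH:4](C)C)cc1`: Si4-O5 has to be made and Si4-C9 has to be broken. As drawn, from left to right, this step is a 1,2-shift of silicon from carbon to oxygen in an acylsilane. The reactant is an acylsilane built on a benzene ring. C9 is the carbonyl carbon: it carries a double bond to O5, a single bond to the ring, and a single bond to Si4. O5 is bonded to C9 alone. Si4 bears two methyl groups and one hydrogen besides C9, four bonds in all at silicon. On the ring, a methoxy group stands para to the carbon that holds C9. In the product, the new Si4-O5 bond links silicon to oxygen, the bond Si4-C9 is gone, and C9-O5 drops to a single bond. O5 now stands between Si4 and C9, with one single bond to each. C9 now bears two bonds, one to O5 and one to the ring, and is drawn as a carbene carbon. Counted from the reactant at its lowest located minimum: electronic energies, gas phase, geometries from B3LYP-D3(BJ)/def2-SVP throughout. This step's barrier is 35.0 kcal/mol at B3LYP-D3(BJ)/def2-SVP and 27.8 kcal/mol at ωB97M-V/def2-TZVP: it moves by -7.2 kcal/mol. In its class, 87 steps computed alike, the same change comes to -7.0 kcal/mol in the median and to between -7.7 kcal/mol and -6.7 kcal/mol in eight of ten: this step lies inside that span. What carries over to a next step computed alike is the barrier at B3LYP-D3(BJ)/def2-SVP plus the class's median, with an allowance of 0.7 kcal/mol, as an estimate of the barrier at ωB97M-V/def2-TZVP: it held in eight of ten or more of these steps. Left as it stands, this step's 35.0 kcal/mol at B3LYP-D3(BJ)/def2-SVP lies 7.2 kcal/mol from its barrier at ωB97M-V/def2-TZVP; with the median added the sum reads 28.0 kcal/mol and misses by 0.2 kcal/mol: within the allowance. This step is not among the 87 steps counted.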